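`C[C:2](C)(C(=O)C(F)(F)F)[C:1](=O)[N:4]=[N+:3]=[N-:8]>>C[C:2](C)(C(=O)C(F)(F)F)[N:4]=[C:1]=O.[N:3]#[N:8]`

`CC(C)(C)OC(=O)[C:2](C)(C)[C:1](=O)[N:4]=[N+:3]=[N-:8]>>CC(C)(C)OC(=O)[C:2](C)(C)[N:4]=[C:1]=O.[N:3]#[N:8]`

The two reactions shown share their class: either one, taken from left to right as drawn, is a Curtius rearrangement.

What stays the same in both reactions is the working end of the molecule. On the left-hand side of each stands one molecule, an acyl azide: the carbonyl carbon C1 is bonded to C2 and to N4, and the azide chain runs from N4 through N3 to N8. C2 carries C1, two methyl groups and one further group. On the right-hand side of each stand two molecules, an isocyanate and a nitrogen molecule made up of N3 and N8.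

The right-hand side has a bond that the left-hand side lacks: C2-N4 forms. Two bonds are gone, as C2-C1 breaks and N4-N3 breaks. C1-N4 rises to a double bond, and C1 ends up doubly bonded to both N4 and its oxygen. N3-N8, drawn double on the left-hand side, is drawn triple on the right-hand side.

The one group that is changed is the one on C2. In the trifluoroacetyl member it is a carbonyl bearing a trifluoromethyl group, and in the tert-butoxycarbonyl member it is a carbonyl bearing a tert-butoxy oxygen. C2 is an atom whose bonds change, and the group sits directly on it on both sides. On the left-hand side C1 is its neighbour on that carbon, and on the right-hand side N4 is.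

Gas phase and electronic energy are common to the four reaction energies; at neither level is a structure relaxed again: reactants and products stand as optimised at B3LYP-D3(BJ)/def2-SVP; for both members the reaction energy is taken between the separate, relaxed molecules of the two sides, right-hand side less left-hand side; reaction energies are ranked with their signs, the more negative being the lower, and not ranked at 1.0 kcal/mol or less apart.

The reaction energies at M06-2X/def2-TZVP are -53.2 kcal/mol (the trifluoroacetyl member) and -54.7 kcal/mol (the tert-butoxycarbonyl member); the two differ by 1.5 kcal/mol, with the tert-butoxycarbonyl member the lower.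

At ωB97M-V/def2-TZVP the trifluoroacetyl member shows a reaction energy of -53.8 kcal/mol, the tert-butoxycarbonyl member one of -55.1 kcal/mol: the tert-butoxycarbonyl member is lower in reaction energy by 1.3 kcal/mol.

The difference, the tert-butoxycarbonyl member's reaction energy less the trifluoroacetyl member's, is itself a reaction energy: that of a formal exchange, the tert-butoxycarbonyl member's reaction run forwards and the trifluoroacetyl member's run backwards.

As the level changes, the trifluoroacetyl member's reaction energy shifts by -0.6 kcal/mol, the tert-butoxycarbonyl member's by -0.4 kcal/mol; the difference reads -1.5 kcal/mol at M06-2X/def2-TZVP and -1.3 kcal/mol at ωB97M-V/def2-TZVP and so changes by 0.2 kcal/mol.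

In this class, where 297 pairs of 203 reactions are counted, by size, reaction energies shift by 0.2 kcal/mol in the median and differences change by 0.1 kcal/mol; eight in ten differences change by no more than 0.3 kcal/mol; 143 pairs can be ranked at M06-2X/def2-TZVP, and at ωB97M-V/def2-TZVP the ranking is unchanged in 138, reversed in none and lost, as too close, in 5; this pair is one of the pairs counted for the class.

For one more pair from the class, the difference at ωB97M-V/def2-TZVP can be put equal to the one at M06-2X/def2-TZVP, a rule that is off by 0.3 kcal/mol or less eight times out of ten; the ranking is kept in 138 of 143 ranked pairs; one reaction energy alone shifts by 0.2 kcal/mol in the median, at least double the 0.1 kcal/mol of a difference; the 0.3 kcal/mol reflects how the differences scatter, not how accurate either level is.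

This pair's own difference changes by 0.2 kcal/mol between the two settings, within the rule's 0.3 kcal/mol; and the tert-butoxycarbonyl member keeps the lower reaction energy from M06-2X/def2-TZVP to ωB97M-V/def2-TZVP.

How often such an estimate holds was counted on some computed cases of the class; for further cases it may hold less often.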